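What barrier and what reaction energy does the step `CC(Cl)=[C:2]=[O:6].CC[C:5](C)=[C:9]=O>>CC[C@@:5]1(C)/[C:2](=C(/C)Cl)[O:6][C:9]1=O` have at each level of theory, when the structures from one optimisation are kept throughout?

Two bonds have to form. C5-C2 forms between C5, the carbon that carries the ethyl and methyl groups, and C2, the central carbon of the ketene that carries chlorine. C9-O6 forms between C9, the central carbon of the other ketene, and O6, the oxygen of the chlorine-bearing ketene. Neither ketene loses an atom: C5-C9 drops to a single bond and C2-O6 drops to a single bond. C5, C2, O6 and C9 make up a ring of four atoms in the drawn product. C9 keeps its carbonyl oxygen, and C2 stays doubly bonded to the carbon that bears chlorine and a methyl group.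

The step drawn here, read from left to right, is a [2+2] cycloaddition of two ketenes to a 4-alkylidene beta-lactone (the diketene type).

The saddle point and the minima on both sides were optimised at B3LYP-D3(BJ)/def2-SVP. Every other level here is a single point on those structures. How high is the barrier at the geometry's own level? What does each single point give for the same step, and how far does it stand from the geometry's own level?

Energies need a convention: barriers are counted from the separated molecules; unless something else is named they are given in electronic energy, in the gas phase, at B3LYP-D3(BJ)/def2-SVP. For the step as drawn, the calculation finds a barrier of 11.8 kcal/mol in electronic energy above the separated molecules at B3LYP-D3(BJ)/def2-SVP in the gas phase. Over the whole step it gives a reaction energy of -42.2 kcal/mol in electronic energy between the separate, relaxed molecules of the two sides at B3LYP-D3(BJ)/def2-SVP in the gas phase.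

The first single point keeps the basis set and leaves out the dispersion term. This one yields a barrier of 19.7 kcal/mol in electronic energy above the separated molecules at B3LYP/def2-SVP//B3LYP-D3(BJ)/def2-SVP in the gas phase. In electronic energy in the gas phase, the change from B3LYP-D3(BJ)/def2-SVP to B3LYP/def2-SVP//B3LYP-D3(BJ)/def2-SVP raises the barrier, counted from the separated molecules, by 8.0 kcal/mol. The step then comes with a reaction energy of -35.3 kcal/mol in electronic energy between the separate, relaxed molecules of the two sides at B3LYP/def2-SVP//B3LYP-D3(BJ)/def2-SVP in the gas phase.

The second single point brings in a different functional, with the basis set unchanged and the dispersion term back in place. Its result for the climb is a barrier of 8.4 kcal/mol in electronic energy above the separated molecules at PBE0-D3(BJ)/def2-SVP//B3LYP-D3(BJ)/def2-SVP in the gas phase. In electronic energy in the gas phase, the change from B3LYP-D3(BJ)/def2-SVP to PBE0-D3(BJ)/def2-SVP//B3LYP-D3(BJ)/def2-SVP lowers the barrier, counted from the separated molecules, by 3.4 kcal/mol. For the whole step there is a reaction energy of -50.1 kcal/mol in electronic energy between the separate, relaxed molecules of the two sides at PBE0-D3(BJ)/def2-SVP//B3LYP-D3(BJ)/def2-SVP in the gas phase.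

The third single point keeps that functional and changes the basis set. What remains to be read is the climb and the overall energy once more. The climb comes out as a barrier of 11.2 kcal/mol in electronic energy above the separated molecules at PBE0-D3(BJ)/def2-TZVP//B3LYP-D3(BJ)/def2-SVP in the gas phase. In electronic energy in the gas phase, the change from B3LYP-D3(BJ)/def2-SVP to PBE0-D3(BJ)/def2-TZVP//B3LYP-D3(BJ)/def2-SVP moves the barrier, counted from the separated molecules, by 0.6 kcal/mol, which counts as about the same. The whole step comes with a reaction energy of -44.2 kcal/mol in electronic energy between the separate, relaxed molecules of the two sides at PBE0-D3(BJ)/def2-TZVP//B3LYP-D3(BJ)/def2-SVP in the gas phase.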